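`CC(C)(C)[C:4]([N:6](C)[SiH3:9])=[O:3]>>CC(C)(C)/[C:4](=[N:6]\C)[O:3][SiH3:9]`

`C[N:6]([SiH3:9])[CH:4]=[O:3]>>C/[N:6]=[CH:4]/[O:3][SiH3:9]`

Each of the two reactions drawn here, read from left to right, is a 1,3-shift of a silyl group from nitrogen to oxygen.

The tert-butyl member and the hydrogen member share one working part: an amide whose nitrogen N6 carries a methyl group and a silyl group with silicon Si9, and whose carbon C4 holds the carbonyl oxygen O3. In both, the Si9-O3 bond forms and the Si9-N6 bond breaks. N6-C4 rises to a double bond and C4-O3 drops to a single bond. The one group that is changed sits on C4: a tert-butyl group in the tert-butyl member, a hydrogen in the hydrogen member. C4 itself gets no new partner; it is the carbon between N6 and O3, the two atoms that trade the silyl group, and the changed group stands next to both. Each product is a silyl imidate, with the methyl group on N6, the silyl group on O3, and C4 still carrying its tert-butyl group or hydrogen.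

Each structure is the one optimised in the gas phase, and the solvent model is laid on it by a single point; no lower barrier is named where the two lie within 1.0 kcal/mol; both members' barriers are counted from the reactant at its lowest located minimum; the barriers are told in electronic energy, all of them at B3LYP-D3(BJ)/def2-SVP. The barriers in the gas phase are 11.0 kcal/mol for the tert-butyl member and 16.5 kcal/mol for the hydrogen member; between the two lies a gap of 5.5 kcal/mol, the tert-butyl member being the lower. In a conductor-like polarizable continuum model of toluene the barrier is 11.0 kcal/mol for the tert-butyl member and 16.7 kcal/mol for the hydrogen member; between the two lies a gap of 5.7 kcal/mol, the tert-butyl member being the lower. With the change of medium the tert-butyl member's barrier moves by 0.0 kcal/mol and the hydrogen member's by +0.2 kcal/mol; taken as the hydrogen member's barrier less the tert-butyl member's, the gap is +5.5 kcal/mol in the gas phase and +5.7 kcal/mol in the conductor-like model of toluene, a move of 0.2 kcal/mol. Among 244 counted pairs that 171 reactions of the class form, by size, the median move is 0.4 kcal/mol for a barrier and 0.1 kcal/mol for a gap, and eight gaps of ten move by 0.3 kcal/mol or less; 162 of the pairs have a gap that is called in the gas phase: in the conductor-like model of toluene the order is kept in 155 of these, turned round in none and too close to call in 7; this pair is one of those counted. When a further pair of the class is taken up, carry the gap over from the gas phase to the conductor-like model of toluene unchanged and allow 0.3 kcal/mol, which covers eight cases of ten; against a gap's 0.1 kcal/mol, a barrier's own median move is 0.4 kcal/mol: twice as much or more; how true the continuum model is lies outside these numbers. This pair's gap moves by 0.2 kcal/mol, within the 0.3 kcal/mol that eight of ten keep; the order of the two holds, with the tert-butyl member the lower in the gas phase as in the conductor-like model of toluene.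

How often such an estimate holds was counted on some computed cases of the class; for further cases it may hold less often.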